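Start with the drawn structures. The ring is `Br[c:9]1[cH:4][cH:6]o[cH:7]1` in both reactions, with bromine on C9, and its two carbons next to the oxygen, C6 and C7, are the ends that react. The alkene is `[CH2:3]=[C:2](C)C=O` in one reaction and `[CH2:3]=[C:2](C)[N+](=O)[O-]` in the other. C3 is the bare methylene end, and C2 carries a methyl group plus the group that varies, formyl or nitro. The swap sits directly on a reacting atom: C7-C2 forms at C2, and C6-C3 forms in the same step.

The forecaster reasoned that the barrier would depend mainly on how strongly the group on C2 pulls electron density out of the alkene. The forecaster judged the nitro group the stronger acceptor of the two. Some repulsion from the nitro oxygens in the endo approach should count against it, but the forecaster concluded that the electronic pull would outweigh that repulsion. It expected the nitro member to have the lower barrier and guessed a value for the gap.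

The level is ωB97M-V/def2-TZVP//B3LYP-D3(BJ)/def2-SVP in the gas phase and the energies are given in electronic energy, unless something else is named; a barrier is counted from the separated molecules. On the direction, the blind forecast that the nitro member would have the lower barrier holds: the barrier in electronic energy above the separated molecules at ωB97M-V/def2-TZVP//B3LYP-D3(BJ)/def2-SVP in the gas phase for the formyl member, 21.2 kcal/mol, is higher than that for the nitro member, 18.0 kcal/mol. The blind forecast of 3.0 kcal/mol for the gap by which the nitro member would lie below the other, both barriers taken in electronic energy above the separated molecules at ωB97M-V/def2-TZVP//B3LYP-D3(BJ)/def2-SVP in the gas phase, came out 0.2 kcal/mol too small, which counts as a hit. From one member to the other, the barrier in electronic energy above the separated molecules at ωB97M-V/def2-TZVP//B3LYP-D3(BJ)/def2-SVP in the gas phase of the nitro member lies 3.2 kcal/mol below that of the formyl member.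

Now the two transition states, one bond at a time. The bond orders are of Wiberg's kind, in the IAO basis, at B3LYP-D3(BJ)/def2-SVP. C2 carries the changed group. The bond to ask about next is C7-C2, and the share of its change in bond order that C7-C2 has made at the transition state of the formyl member, 22%, is smaller than that at the transition state of the nitro member, 28%. Turning to C6-C3, the two members are about the same in the mean share of their change in bond order that the two forming bonds have made and the share of its change in bond order that C6-C3 has made, all at the transition state. Within each member, at the transition state of the formyl member, C6-C3 is further along than C7-C2, and at the transition state of the nitro member, C6-C3 is further along than C7-C2. On how evenly the two bonds change, the synchronicity at the transition state of the nitro member, 0.66, is larger than that at the transition state of the formyl member, 0.54. Placed along the path, the transition state is central in both members. As for where the step ends, the reaction energy in electronic energy between the separate, relaxed molecules of the two sides at ωB97M-V/def2-TZVP//B3LYP-D3(BJ)/def2-SVP in the gas phase for the formyl member, -12.3 kcal/mol, is higher than that for the nitro member, -17.1 kcal/mol. For the dependence on the level, the barrier in electronic energy above the separated molecules at B3LYP-D3(BJ)/def2-SVP in the gas phase for the nitro member, 13.0 kcal/mol, is lower than that for the formyl member, 15.4 kcal/mol.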